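Looking at `C[Si](C)(C)O[CH2:2][C:3][N:8](C)C>>C[Si](C)(C)O/[CH:2]=[CH:3]\[N:8](C)C`, which bonds have to be made and broken, and how high is the barrier?

The step drawn here, read from left to right, is a 1,2-shift of hydrogen in a singlet carbene.

H2-C3 forms and H2-C2 breaks, and both of these bonds concern one hydrogen, H2. Those two labels tell you where to look, so take the atoms of the reactant one at a time. C3 is the carbene carbon. As drawn, it carries two substituents, C2 and the nitrogen N8, and it bears no hydrogen at all. N8 carries two methyl groups and is bonded to C3 in both structures. C2 is a methylene carbon directly bonded to C3: it holds H2, a second hydrogen with no label, and an oxygen. That oxygen links C2 to a silicon atom with three methyl groups, a trimethylsilyl group, and neither the oxygen nor the silicon appears among the bonds that change. The molecule is neutral and open-chain, with no ring anywhere in the drawing. The unnamed hydrogen stays on C2, and the trimethylsilyl group stays on its oxygen. In the product, H2-C3 is a new bond and C2-C3 rises to a double bond: C2 now bears the oxygen and one hydrogen, C3 bears the former H2 and N8, and as drawn the oxygen and N8 stand cis across that double bond.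

In this class one molecule passes through the saddle point; level, geometries and harmonic frequencies: B3LYP-D3(BJ)/def2-SVP, gas phase; both barriers count from the reactant at its lowest located minimum. Added here is the change in zero-point energy, the energy that a molecule's vibrations keep even at absolute zero. The barrier goes from 22.7 kcal/mol in electronic energy to 19.8 kcal/mol with zero-point energy: by -2.9 kcal/mol. 117 reactions counted for the class: a median correction of -2.0 kcal/mol, four in five between -2.6 kcal/mol and -1.6 kcal/mol. Taking 2.0 kcal/mol off the electronic barrier of each of these reactions gave the one with zero-point energy to within 0.6 kcal/mol in at least four cases in five: the margin to keep. Here: 22.7 kcal/mol less 2.0 kcal/mol leaves 20.7 kcal/mol, against 19.8 kcal/mol computed: 0.9 kcal/mol apart, outside the margin.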